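Two bonds have to be made in `[CH2:4]=[O+:5][O-:8].O=C1CC[CH:6]=[C:3]1Br>>O=C1CC[C@H:6]2[CH2:4][O:5][O:8][C@@:3]12Br`: C4-C6 and O8-C3. C4-O5 drops to a single bond, and C6-C3 drops to a single bond.

As drawn, from left to right, this step is a 1,3-dipolar cycloaddition of a carbonyl oxide to an alkene.

In `[CH2:4]=[O+:5][O-:8]`, the methylene carbon C4 is double-bonded to O5, which carries the formal positive charge, and O5 is joined to O8, which carries the formal negative charge. `O=C1CC[CH:6]=[C:3]1Br` is a five-membered ring with a ketone group and a bromine on its double bond. C3 carries the bromine and is bonded to the carbonyl carbon; C6, its partner in the double bond, carries one hydrogen. The two new bonds tie the chain C4, O5, O8 to C3 and C6. `O=C1CC[C@H:6]2[CH2:4][O:5][O:8][C@@:3]12Br` holds two five-membered rings that share one bond. In it, C3 carries both O8 and the bromine, and C6 carries C4.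

What is open is where the transition state lies on this path, how high it stands, and in what order C4-C6 and O8-C3 change. Energies and bond orders need one convention each. For the energies, the level is B3LYP-D3(BJ)/def2-SVP in the gas phase and the energies are given in electronic energy, unless something else is named; a barrier is counted from the complex of the two partners. For the bond orders, bond orders are Wiberg bond orders in the IAO basis. Take the atom pairs C4 and C6, and O8 and C3: 2% into the stretch of the path in which the bonds change, the electronic energy at B3LYP-D3(BJ)/def2-SVP in the gas phase stands at 7.0 kcal/mol above the complex of the two partners; C4-C6 is 2.79 Å long (bond order 0.07), O8-C3 is 2.74 Å long (0.04).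

Where on the way does the transition state lie? The transition state comes at 34% of the stretch of the path in which the bonds change. Judged by how far the bond changes have come at the transition state, 22% on average (under 40% early, over 60% late), the transition state is early; the per cent of the stretch says where it lies on the way, which is another measure. The transition state is exo: the rest of the alkene's ring, the ring that holds C6 and C3, points away from the dipole's middle atom, O5.

How high does the transition state stand? The calculation finds a barrier of 9.0 kcal/mol in electronic energy above the complex of the two partners at B3LYP-D3(BJ)/def2-SVP in the gas phase. Beside it stands a barrier of 12.1 kcal/mol in electronic energy above the complex of the two partners at ωB97M-V/def2-TZVP//B3LYP-D3(BJ)/def2-SVP in the gas phase.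

Do C4-C6 and O8-C3 change together or one after the other? Along the path C4-C6 changes before O8-C3. C4-C6 is half changed at 47% of the stretch of the path in which the bonds change, and O8-C3 is half changed at 66% of that stretch. The path runs in one stage.

Turn again to the atoms of C4-C6 and O8-C3: 98% into the stretch of the path in which the bonds change, the electronic energy at B3LYP-D3(BJ)/def2-SVP in the gas phase stands at 41.5 kcal/mol below the complex of the two partners; C4-C6 is 1.56 Å long (bond order 0.96), O8-C3 is 1.53 Å long (0.90). At 98% of that stretch the path is not yet at its end: the energy there lies 6.7 kcal/mol above the minimum at the product end of the path. The calculation gives the step a reaction energy of -48.2 kcal/mol in electronic energy between the minima at the two ends of the path at B3LYP-D3(BJ)/def2-SVP in the gas phase.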